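`COc1cccc(/[CH:1]=[CH:3]/[CH2:7][N:8]=[N+:9]=[N-:2])c1`

The aryl ring, which carries a methoxy group meta to the side chain, sits on C1, one end of the double bond between C1 and C3. C3 is joined to C7, a methylene carbon, and C7 bears the azide group through N8; the chain of nitrogens runs from N8 over N9 to the terminal N2. The step as drawn is `COc1cccc(/[CH:1]=[CH:3]/[CH2:7][N:8]=[N+:9]=[N-:2])c1>>COc1cccc([C@H:1]([CH:3]=[CH2:7])[N:2]=[N+:9]=[N-:8])c1`. As drawn, from left to right, this step is a [3,3]-sigmatropic shift of an allylic azide (Winstein rearrangement). In the product C1 holds the aryl ring, a hydrogen and the azide group, now attached through N2, and C3 and C7 belong to a terminal vinyl group. Read from the two structures, N2-C1 forms and N8-C7 breaks, while C7-C3 rises to a double bond and C3-C1 drops to a single bond.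

How high is the saddle point between these two structures? And when one quotes the barrier, which number is meant: which kind of energy, counted from which starting point? A convention comes first: the level is ωB97M-V/def2-TZVP//B3LYP-D3(BJ)/def2-SVP in the gas phase and the energies are given in electronic energy, unless something else is named; a barrier is counted from the reactant at its lowest located minimum. On that footing the calculation finds a barrier in electronic energy above the reactant at its lowest located minimum at ωB97M-V/def2-TZVP//B3LYP-D3(BJ)/def2-SVP in the gas phase that comes to 28.0 kcal/mol.

What does this number become as further terms join the bare electronic energy? Zero-point energy is the first of them, and with it the computed value is a barrier in electronic energy with zero-point energy above the reactant at its lowest located minimum at ωB97M-V/def2-TZVP//B3LYP-D3(BJ)/def2-SVP in the gas phase that comes to 26.7 kcal/mol. As a shift, going from electronic energy to electronic energy with zero-point energy at B3LYP-D3(BJ)/def2-SVP in the gas phase lowers the barrier, counted from the reactant at its lowest located minimum, by 1.3 kcal/mol. The enthalpy of activation is the difference in enthalpy between the saddle point and the reactant, that is, the electronic energy difference plus the zero-point and thermal corrections. For this quantity the optimised structures yield a barrier in enthalpy above the reactant at its lowest located minimum at ωB97M-V/def2-TZVP//B3LYP-D3(BJ)/def2-SVP in the gas phase that comes to 26.3 kcal/mol. Going from electronic energy to enthalpy at B3LYP-D3(BJ)/def2-SVP in the gas phase lowers the barrier, counted from the reactant at its lowest located minimum, by 1.7 kcal/mol.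

Free energy is the next kind; here the calculation arrives at a barrier in free energy (harmonic, 1 atm) above the reactant at its lowest located minimum at ωB97M-V/def2-TZVP//B3LYP-D3(BJ)/def2-SVP in the gas phase that comes to 27.5 kcal/mol. Going from electronic energy to free energy (harmonic, 1 atm) at B3LYP-D3(BJ)/def2-SVP in the gas phase moves the barrier, counted from the reactant at its lowest located minimum, by 0.5 kcal/mol, which counts as about the same. A different treatment of the low modes yields a barrier in free energy (low modes after Grimme, 1 atm) above the reactant at its lowest located minimum at ωB97M-V/def2-TZVP//B3LYP-D3(BJ)/def2-SVP in the gas phase that comes to 27.2 kcal/mol. Going from electronic energy to free energy (low modes after Grimme, 1 atm) at B3LYP-D3(BJ)/def2-SVP in the gas phase moves the barrier, counted from the reactant at its lowest located minimum, by 0.8 kcal/mol, which counts as about the same. The standard state remains. With the other standard state come a barrier in free energy (harmonic, 1 M) above the reactant at its lowest located minimum at ωB97M-V/def2-TZVP//B3LYP-D3(BJ)/def2-SVP in the gas phase that comes to 27.5 kcal/mol and a barrier in free energy (low modes after Grimme, 1 M) above the reactant at its lowest located minimum at ωB97M-V/def2-TZVP//B3LYP-D3(BJ)/def2-SVP in the gas phase that comes to 27.2 kcal/mol.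

From where is all this counted? Each barrier so far starts from the reactant at its lowest located minimum. The minimum at the reactant end of the path is a starting point of its own, and from it the calculation has a barrier in electronic energy above the minimum at the reactant end of the path at ωB97M-V/def2-TZVP//B3LYP-D3(BJ)/def2-SVP in the gas phase that comes to 28.0 kcal/mol.

Where does the step lead? The step has a reaction energy in electronic energy between the minima at the two ends of the path at ωB97M-V/def2-TZVP//B3LYP-D3(BJ)/def2-SVP in the gas phase that comes to 2.5 kcal/mol. The path shows a reaction energy in electronic energy between the minima at the two ends of the path at B3LYP-D3(BJ)/def2-SVP in the gas phase that comes to 4.3 kcal/mol.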